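What can anyone know before a calculation? The forecaster had the drawn structures and the bonds that change, and it had no number at all. The drawn step is `[CH:5](=[CH2:2])[c:4]1cnccc1-c1c(nc(nc1)N)C1CC1.F[C:6](F)F>>F[C:6](F)(F)[CH2:2][CH:5][c:4]1cnccc1-c1c(nc(nc1)N)C1CC1`. The change drawn is an addition of a carbon radical at the unsubstituted end of a vinyl arene. In the reactant C2 and C5 share a double bond, and C6 belongs to the trifluoromethyl radical. In the product C2-C6 is a new bond, C2-C5 becomes a single bond, and C5 bears the unpaired electron. The drawing fixes which atoms join, but it holds neither a height nor a distance.

What has to be argued, then, and from what? The forecaster reasoned that the trifluoromethyl radical was highly reactive and strongly electrophilic. It expected the new carbon-carbon sigma bond to outweigh the lost pi bond, so the step should be strongly exothermic. Such a step should have an early transition state. The forecaster judged that the pyridine ring would work mildly against this radical, and that it would stabilise the radical forming on C5. Tightening of the soft modes between the partners should add to the electronic part of the barrier. From this the forecaster guessed one figure for the barrier and one for C2-C6 at the transition state.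

Both guesses need a test, and any test needs a stated footing. Gas-phase free energy (298 K and 1 atm, low modes after Grimme) is meant, counted from the two partners' complex. The neural network potential OrbMol v2 gave energies and coordinates.

How high is the barrier? The computation shows a 2.8 kcal/mol barrier. The blind forecast of 3.0 kcal/mol for the barrier proved 0.2 kcal/mol too high. The start is one located arrangement of the partners, in one conformer, which need not be the lowest.

What separates the two sides in energy? The calculation finds a -41.5 kcal/mol reaction energy between the path's two minima.

What of the old double bond? The vinyl group has a C2-C5 separation of 1.33 Å at the path's reactant end, C2-C5 measuring 1.34 Å at the saddle point and C2-C5 measuring 1.49 Å at the product end.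

The link between the vinyl group and the ring needs the same check. Here the structures have C5-C4 at 1.48 Å at the path's start, C5-C4 measuring 1.47 Å in the transition structure and C5-C4 measuring 1.41 Å in the path's last minimum.

One distance remains to be asked about, the new bond. The product has C2-C6 of length 1.51 Å at the product end. The saddle point has a C2-C6 distance of 2.50 Å at the saddle point. The guess of 2.40 Å for C2-C6 ended up 0.10 Å too short. The potential stands in for ωB97M-V in def2-TZVPD.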